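On seeing `[H]/N=[C:5](/[CH:1]=[C:2](\C)N)[CH2:6]O` beside `C[C:2](N)([CH:1]=[C:5]=N)[CH2:6]O`, the forecaster thought of a thermal shift of a saturated carbon across a three-atom framework. The drawn structures show what has to happen. C6 is the methylene carbon that carries the hydroxyl group, and in the reactant it is bonded to the imine carbon C5. C5 is joined through C1 to C2, and C2 carries a methyl and an amino group. In the product C6 stands on C2, which now has four single bonds, while C1, C5 and the nitrogen on C5 make up a cumulated unit. The C6-C5 bond breaks. The C6-C2 bond forms. The reacting atoms C6, C5, C1 and C2 close a ring of four atoms at the saddle point.

Although orbital symmetry allows a suprafacial shift with inversion at the migrating carbon, the forecaster mistakenly reasoned that a shift of this kind has no allowed route in a single act. It reasoned that C6 would therefore have to bridge the two ends of the framework while partly bonded to each. The forecaster judged that the amino group would make C2 a poor acceptor for the migrating carbon, and it thought that the imine nitrogen would do little to take up charge left on C5. The hydroxyl group on C6 was expected to stay a spectator. The forecaster assumed that the product would lie above the reactant in energy, since a cumulated unit and a carbon with four substituents would replace a conjugated chain. From what it took to be an unfavourable electronic situation and an unfavourable outcome the forecaster concluded that the barrier should be of the size usual for forbidden alkyl shifts. The same reasoning led it to expect a saddle point beyond the midpoint of the path. There the forming bond should be the shorter of the two, and both should be stretched beyond ordinary single bonds.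

The geometry comes before the energies. The optimised reactant has C6-C5 at 1.54 Å at the reactant end of the path, and the saddle point, marked by a single imaginary frequency of 543i cm-1, has C6-C5 at 2.22 Å at the transition state. For this breaking bond, the forecast of 2.15 Å for C6-C5 is 0.07 Å shorter than the calculated value and counts as a hit. The other contact of the migrating carbon appears in the optimised saddle point as C6-C2 at 2.48 Å, against C6-C2 at 1.55 Å at the product end of the path. The blind forecast of 2.05 Å for C6-C2 at the transition state is 0.43 Å shorter than the calculated value.

The height of the saddle point needs a convention: barriers are counted from the minimum at the reactant end of the path; unless something else is named they are given in electronic energy, in the gas phase, at ωB97M-V/def2-TZVP//B3LYP-D3(BJ)/def2-SVP. The two ends of the path are separated by a 6.4 kcal/mol reaction energy in electronic energy between the minima at the two ends of the path at ωB97M-V/def2-TZVP//B3LYP-D3(BJ)/def2-SVP in the gas phase. Three functionals were applied to one set of geometries: on the geometries optimised at B3LYP-D3(BJ)/def2-SVP, the saddle point's and those of the minima on both sides, the barrier in electronic energy above the minimum at the reactant end of the path in the gas phase comes to 74.2 kcal/mol at B3LYP-D3(BJ)/def2-SVP, 79.7 kcal/mol at M06-2X/def2-TZVP and 80.2 kcal/mol at ωB97M-V/def2-TZVP. Set against the value from the third of them, the blind forecast of 52.0 kcal/mol for the barrier in electronic energy above the minimum at the reactant end of the path at ωB97M-V/def2-TZVP//B3LYP-D3(BJ)/def2-SVP in the gas phase lies 28.2 kcal/mol under the calculated value.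

What remains is how far the two bonds have come at the saddle point, and here by bond order is meant the Wiberg bond order in the IAO basis, by charge the IAO charge, at B3LYP-D3(BJ)/def2-SVP. The calculation finds a C6-C5 bond order of 0.37 at the transition state and a C6-C2 bond order of 0.25. In terms of progress, C6-C5 stands at 62% of its change in bond order, whereas C6-C2 stands at 26% of its change in bond order. On average the two forming and breaking bonds stand at 44% of their change in bond order. On the position of the saddle point along the path, the blind forecast that the transition state would be late does not hold: this is a central transition state.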